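Two bonds have to be made in `[CH:5]#[N+:9][CH2-:6].C[C:2](C)=[CH:1]CC#N>>C[C:2]1(C)[CH2:6][N:9]=[CH:5][C@H:1]1CC#N`: C5-C1 and C6-C2. C1-C2, the double bond of the alkene, drops to a single bond. The step drawn here, read from left to right, is a 1,3-dipolar cycloaddition of a nitrile ylide to an alkene.

Take the partners one at a time, the way I read any scheme. In `[CH:5]#[N+:9][CH2-:6]` three atoms make a chain: C5 carries one hydrogen and is triply bonded to N9, N9 bears the formal positive charge, and C6 is a methylene end with the formal negative charge. In `C[C:2](C)=[CH:1]CC#N` the double bond joins C2 and C1. C2 carries two methyl groups. C1 carries one hydrogen and a methylene group, and that methylene holds the cyano group.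

Each end of the three-atom chain has a partner on the alkene: C6 goes to C2, and C5 goes to C1. That leaves N9 in the new ring, between C6 and C5, with a double bond to C5 as drawn. The product `CC1(C)CN=C[C@H]1CC#N` holds a five-membered ring. The cyano group and the two methyl groups come through the step as drawn, with none of their own bonds touched.

Anyone planning this step wants two things from the calculation: the height of the climb, and where along the path its top lies. For the numbers, the level is B3LYP-D3(BJ)/def2-SVP in the gas phase, the energies are given in electronic energy and a barrier is counted from the complex of the two partners, unless something else is named. For the bonds, by bond order is meant the Wiberg bond order in the IAO basis. The path has a single stage.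

Begin with the gaps C5-C1 and C6-C2: the point at 1% of the stretch of the path in which the bonds change has an electronic energy at B3LYP-D3(BJ)/def2-SVP in the gas phase of 6.7 kcal/mol above the complex of the two partners, with 2.74 Å for C5-C1 (bond order 0.06), 2.76 Å for C6-C2 (0.05).

Where does the transition state lie? 33% of the stretch of the path in which the bonds change lies before the transition state.

How high is the transition state? The climb to it is a 12.9 kcal/mol barrier in electronic energy above the complex of the two partners at B3LYP-D3(BJ)/def2-SVP in the gas phase. A second level of theory on the same structures gives a 15.3 kcal/mol barrier in electronic energy above the complex of the two partners at ωB97M-V/def2-TZVP//B3LYP-D3(BJ)/def2-SVP in the gas phase.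

How far have the two forming bonds come at the transition state? Early or late is judged here by the bond orders: on average the two forming bonds have come 27% of their way at the transition state (early under 40%, late over 60%), which makes it early; the place on the way, in per cent of the stretch, is a second measure.

Now the gaps C5-C1 and C6-C2 once more: the point at 98% of the stretch of the path in which the bonds change has an electronic energy at B3LYP-D3(BJ)/def2-SVP in the gas phase of 47.3 kcal/mol below the complex of the two partners, with 1.71 Å for C5-C1 (bond order 0.92), 1.70 Å for C6-C2 (0.92).

At 98% of that stretch the path is not yet at its end: the energy there lies 13.6 kcal/mol above the minimum at the product end of the path. The step has a reaction energy of -60.9 kcal/mol in electronic energy between the minima at the two ends of the path at B3LYP-D3(BJ)/def2-SVP in the gas phase. This step's reaction energy is better taken from ωB97M-V/def2-TZVP, which on the same geometries gives -68.1 kcal/mol.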